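Let us put the step on the board: `OC(C(C[C@H]([OH:9])C(=O)O)=C)=O.[C:8](C)([n+:3]1cn(cc1)C)=O.O=C([O-:1])C(C)C>>[C@@H]([O:9][C:8](C)=O)(C(O)=O)CC(=C)C(O)=O.C(C(C)C)(=O)[OH:1].c1n(C)c[n:3]c1`. We read the reacting atoms as drawn. O9 is a hydroxyl oxygen carrying H9. Its carbon also bears a carboxylic acid group and a methylene link to a carbon with a terminal methylene and a second carboxylic acid group. C8 is the carbonyl carbon of an acetyl group, and it is bonded to N3 of a five-membered ring. N3 carries the formal positive charge, and the other ring nitrogen bears a methyl group. O1 is an oxygen of the isobutyrate, a carboxylate with a formal negative charge.

The step is an acyl transfer from an acyl imidazolium ion to an alcohol, with a carboxylate taking the proton.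

Between the two sides, O9-C8 forms, H9-O1 forms, C8-N3 breaks and O9-H9 breaks. What does the transition state look like? How close has O9 come to C8, and how close does N3 stand? Where is H9 between O9 and O1?

We begin with the bonds that must break: the computation returns a C8-N3 length of 1.45 Å in the path's first minimum and an O9-H9 distance of 0.99 Å at the path's start. The other side of this step shows O9-C8 measuring 1.36 Å at the product end of the path and an H9-O1 distance of 0.98 Å at the product end of the path. Between these two pictures stands the structure we are after, with O9-C8 at 2.06 Å and H9-O1 at 1.21 Å and C8-N3 at 1.51 Å and O9-H9 at 1.20 Å at the transition state.

How much bond is there at each of these contacts? Here GFN2-xTB gave the bond orders, of Wiberg's kind. Around C8 we read a bond order of 0.25 for O9-C8 at the saddle point and a bond order of 0.84 for C8-N3. Around H9 the pair is a bond order of 0.40 for O9-H9 and a bond order of 0.43 for H9-O1.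

How high is the climb to this structure, and where does the step come out? Now the energies: numbers mean gas-phase electronic energy, counted from the starting minimum; at the reactant end the molecules lie together as one complex. OrbMol v2 (a neural network potential) produced energies and structures. The potential stands in for ωB97M-V/def2-TZVPD. A small network taught on like steps at the potential's target DFT level corrected the electronic energies. The climb comes out as a 16.0 kcal/mol barrier. For the overall change, the computation returns a -16.5 kcal/mol reaction energy from start to end of the path, where the products stay together as one complex. Only one starting conformer and arrangement of the partners was followed. The electronic energies contain no zero-point energy, and a hydrogen moves in this step. The drawing leaves out a hydrogen bond from H9 to a carboxylate oxygen of the isobutyrate (two bonds from O1), present at the start. Not drawn is a hydrogen bond at the start, from a hydroxyl hydrogen of the substrate that stays on its atom to O1. Not drawn is a hydrogen bond at the end, from the former H9 to a hydroxyl oxygen (three bonds from O9). At the end of this path the imidazole has left the carbon; a shallow tetrahedral adduct on the way is not ruled out at the reference level.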